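A: The forecaster could see the drawn structures, the list of bonds that change, and what was asked. It saw no number of the calculation. The reactant is `C=C[CH:4]([OH:7])[CH2:8]N[CH:1]=[CH2:9]`, and the products are `C=C[CH:4]=[O:7]` and `N1[CH:1]([CH3:9])[CH2:8]1`.

B: Read the bonds off for me.

A: C9-H7 forms and C1-C8 forms. H7-O7 breaks and C8-C4 breaks. In the product drawn with nitrogen, that nitrogen, C1 and C8 make a ring of three atoms, and C9 is a methyl carbon that bears the former H7.

B: And the reacting atoms?

A: H7, O7, C4, C8, C1 and C9 form a ring of six atoms at the transition state.

B: How did the forecaster argue toward a barrier?

A: The forecaster reasoned that two things pull one way and one pulls the other. It thought the new conjugated carbonyl group and the change from enamine to saturated amine would help. It expected the small ring of the product to count against the reaction, and it expected the new carbon-carbon bond to be made in a geometry bent toward that ring. The forecaster argued that the nitrogen would feed electron density toward the enamine carbons, which should help both of them take up their new partners. The forecaster judged that moving a saturated carbon and a hydrogen at once would be a heavy reorganisation. It expected a tall barrier on that ground, above ordinary pericyclic values.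

B: And the geometry?

A: The forecaster pictured C8-C4 as stretched but not gone. It expected C9-H7 to be partly made. The forecaster assumed that making and breaking would advance evenly, and it guessed a central transition state.

Bond orders (Wiberg, IAO basis) and IAO charges are ours, at B3LYP-D3(BJ)/def2-SVP on the geometries of the RGD1 data set. The saddle point and the energies are that set's own: electronic energies at B3LYP-D3/TZVP in the gas phase, each side as the set optimised it, each molecule on its own. The set assigned the saddle point to this reaction with a trained classifier, and it reports no path followed from it at a DFT level.

B: Take the hydrogen transfer.

A: The optimised saddle point has a C9-H7 distance of 1.31 Å at the transition state. The forecast of 1.35 Å for C9-H7 came out 0.04 Å too long, which counts as a hit. On the oxygen side stands an H7-O7 distance of 1.28 Å.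

B: What of the carbon skeleton?

A: The breaking bond shows a C8-C4 distance of 2.10 Å. As to that length, the forecast of 2.15 Å for C8-C4 came out 0.05 Å too long, which counts as a hit. The closing bond of the small ring shows a C1-C8 distance of 1.96 Å.

B: How far has each bond come in bond order?

A: For the two forming bonds, C9-H7 has made 49% of its change in bond order, and C1-C8 has made 41% of its change in bond order. For the two breaking bonds, H7-O7 has made 55% of its change in bond order, and C8-C4 has made 50% of its change in bond order. H7-O7 and C8-C4 are about equally far along at the transition state.

B: And over the four of them?

A: The four forming and breaking bonds have made 49% of their change in bond order on average at the transition state, and the calculation adds a synchronicity of 0.95 at the transition state. On where the saddle point stands, the blind forecast that the transition state would be central holds: the transition state is central.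

B: Do the two bonds that only change order appear in the bond orders?

A: They do, as C4-O7 with a bond order of 1.34 at the transition state and C1-C9 with a bond order of 1.35.

B: Now the energies. What separates the two sides?

A: The data set has a reaction energy that comes to 21.1 kcal/mol.

B: The way back?

A: For that direction there is a reverse barrier above the separate products that comes to 57.1 kcal/mol.

B: How high is the forward climb?

A: The saddle point stands as a 78.2 kcal/mol barrier above the reactant. The blind forecast of 58.0 kcal/mol for the barrier came out 20.2 kcal/mol too low.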